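The diene `[CH2:1]=[CH:8]/[CH:3]=[CH:9]/F` carries a fluorine atom on one terminus, C9, while the other terminus, C1, is a plain methylene end. In the ring ketone `C[C:6]1=[CH:4]CCC1=O` the double bond C4-C6 lies inside a five-membered ring, C6 bears a methyl group and is joined to the carbonyl carbon, and C4 bears one hydrogen.

Which bonds must change? C1-C4 forms and C9-C6 forms, giving `C[C@@:6]12C(=O)CC[C@@H:4]1[CH2:1][CH:8]=[CH:3][C@H:9]2F`. C8-C3 rises to a double bond. C1-C8, C3-C9 and C4-C6 each drop to a single bond. The reacting atoms make a ring of six atoms at the saddle point, in the exo arrangement.

How high should the climb be? The forecaster reasoned that the carbonyl group next to the double bond helps the addition. It thought that the methyl group on C6 and the fluorine on C9 would meet at one forming bond and make that bond harder to close. The forecaster therefore expected a barrier above that of an unsubstituted diene with a simple enone. The forecaster reasoned that trading two pi bonds for two sigma bonds should release much energy, and it expected the new quaternary carbon and the move of fluorine to a saturated carbon to take some of that back.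

A convention comes before any energy: what follows is electronic energy at ωB97M-V/def2-TZVP on geometries from B3LYP-D3(BJ)/def2-SVP in the gas phase wherever nothing else is named, with each barrier counted from the separated molecules. The saddle point then stands as a 22.5 kcal/mol barrier in electronic energy above the separated molecules at ωB97M-V/def2-TZVP//B3LYP-D3(BJ)/def2-SVP in the gas phase. On the height of the climb, the blind forecast of 27.0 kcal/mol for the barrier in electronic energy above the separated molecules at ωB97M-V/def2-TZVP//B3LYP-D3(BJ)/def2-SVP in the gas phase was 4.5 kcal/mol too high. The two sides of the reaction are linked by a reaction energy in electronic energy between the separate, relaxed molecules of the two sides at ωB97M-V/def2-TZVP//B3LYP-D3(BJ)/def2-SVP in the gas phase that comes to -38.9 kcal/mol. The blind forecast of -36.0 kcal/mol for the reaction energy in electronic energy between the separate, relaxed molecules of the two sides at ωB97M-V/def2-TZVP//B3LYP-D3(BJ)/def2-SVP in the gas phase was 2.9 kcal/mol too high.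

What does the kind of energy do to this figure? With vibrations at their lowest level included, going from electronic energy to electronic energy with zero-point energy at B3LYP-D3(BJ)/def2-SVP in the gas phase raises the barrier, counted from the separated molecules, by 2.0 kcal/mol. One step on, going from electronic energy to enthalpy at B3LYP-D3(BJ)/def2-SVP in the gas phase moves the barrier, counted from the separated molecules, by 1.0 kcal/mol, which counts as about the same. For the free energy, going from electronic energy to free energy (harmonic, 1 atm) at B3LYP-D3(BJ)/def2-SVP in the gas phase raises the barrier, counted from the separated molecules, by 16.1 kcal/mol. With the low modes treated after Grimme, the calculation yields a 38.8 kcal/mol barrier in free energy (low modes after Grimme, 1 atm) above the separated molecules at ωB97M-V/def2-TZVP//B3LYP-D3(BJ)/def2-SVP in the gas phase.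

The standard state of a free energy names the concentration or pressure at which every species is taken, and for dissolved species the usual choice is one mole per litre. In that state the same saddle point appears as a 36.9 kcal/mol barrier in free energy (low modes after Grimme, 1 M) above the separated molecules at ωB97M-V/def2-TZVP//B3LYP-D3(BJ)/def2-SVP in the gas phase.

From where is the count taken? The two partners can form a complex, and from it the optimised structures give a 25.9 kcal/mol barrier in electronic energy above the complex of the two partners at ωB97M-V/def2-TZVP//B3LYP-D3(BJ)/def2-SVP in the gas phase.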